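The cyanomethyl member: `C[S@:3]([CH2:9][C:7](CC#N)=[CH2:4])=[O:6]>>C[S:3][O:6][CH2:4][C:7](CC#N)=[CH2:9]`; the formyl member: `C[S@:3]([CH2:9][C:7](C=O)=[CH2:4])=[O:6]>>C[S:3][O:6][CH2:4][C:7](C=O)=[CH2:9]`.

As drawn, from left to right, either reaction is a [2,3]-sigmatropic rearrangement of an allylic sulfoxide or selenoxide (the Mislow-Evans type).

The cyanomethyl member and the formyl member share one reacting core, an allylic sulfoxide: S3 carries a methyl group and the oxygen O6 and is joined through the methylene carbon C9 to C7, which is double-bonded to the terminal methylene carbon C4. In both, C4-O6 forms and C9-S3 breaks, while C4-C7 drops to a single bond, C7-C9 rises to a double bond and S3-O6 drops to a single bond. The one group that is changed sits on C7: a cyanomethyl group in the cyanomethyl member, a formyl group in the formyl member. C7 stands next to C4 and to C9, the atoms at which a bond forms and a bond breaks. Each product is an allylic sulfenate ester, with the methyl group on S3, S3 singly bonded to O6, O6 bonded to C4, and the changed group still on C7.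

No structure is optimised anew in the solvent model: the geometries are the gas-phase ones; the barriers are given in electronic energy, all of them at B3LYP-D3(BJ)/def2-SVP; at 1.0 kcal/mol or less a gap counts as too close to call; the zero of both barriers is the reactant at its lowest located minimum. The cyanomethyl member comes to a barrier of 16.6 kcal/mol in the gas phase, the formyl member to one of 13.2 kcal/mol, a gap of 3.4 kcal/mol with the formyl member as the lower. The barriers in a conductor-like polarizable continuum model of acetonitrile are 19.7 kcal/mol for the cyanomethyl member and 15.0 kcal/mol for the formyl member: the two lie 4.7 kcal/mol apart, and the formyl member has the lower barrier. From the gas phase to the conductor-like model of acetonitrile the cyanomethyl member's barrier moves by +3.1 kcal/mol and the formyl member's by +1.8 kcal/mol; the formyl member's barrier less the cyanomethyl member's makes a gap of -3.4 kcal/mol before the change and of -4.7 kcal/mol after, a move of 1.3 kcal/mol. Over 131 counted pairs, made of 119 reactions of this class, the sizes of the moves have these medians: 2.6 kcal/mol for a barrier, 0.4 kcal/mol for a gap; for eight of ten gaps the move is 1.3 kcal/mol or less; 76 of the pairs have a gap that is called in the gas phase: in the conductor-like model of acetonitrile the order is kept in 64 of these, turned round in none and too close to call in 12; this pair is among those counted. Should a further pair of this class come up, the estimate of the gap in the conductor-like model of acetonitrile is the gap in the gas phase, to within 1.3 kcal/mol in eight cases of ten; a single barrier is another matter: its median move, 2.6 kcal/mol, is at least twice the gap's, 0.4 kcal/mol; the 1.3 kcal/mol comes from the spread of the gaps' moves and says nothing of the error of the continuum model. The gap of this pair moves by 1.3 kcal/mol, which lies within the 1.3 kcal/mol that covers eight cases of ten; the order of the two holds, with the formyl member the lower in the gas phase as in the conductor-like model of acetonitrile.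

How often such an estimate holds was counted on some computed cases of the class; for further cases it may hold less often.

A basis as small as def2-SVP describes oxidised sulfur poorly. The gas-phase barriers are better taken from ωB97M-V/def2-TZVP, which on the same geometries gives 28.4 kcal/mol for the cyanomethyl member and 24.2 kcal/mol for the formyl member.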